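`C[C:9](N)([CH:8]=O)[CH2:3][OH:2]`

A: The bonds change in a ring of four atoms at the saddle point: O2, C3, C9 and C8. The starting molecule is `CC(N)(C=O)CO`, with labels `C[C:9](N)([CH:8]=O)[CH2:3][OH:2]`.

B: Place the atoms for me.

A: C9 is the quaternary carbon. It bears a methyl group, the amino group, the aldehyde carbon C8 and the methylene carbon C3. C3 holds the hydroxyl oxygen O2.

B: And what does the ring do?

A: C8-O2 forms. C9-C8 breaks, and C3-O2 breaks. C9-C3 rises to a double bond. The hydroxyl group passes from C3 to the aldehyde carbon, and the molecule splits into `C=C(C)N` and `O=CO`.

B: Then two questions stay open. How high is the barrier of such a four-atom exchange? And how far does the number differ from level to level?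

A: One convention before any energy: barriers are counted from the minimum at the reactant end of the path; unless something else is named they are given in electronic energy, in the gas phase, at B3LYP-D3(BJ)/def2-SVP. The saddle point and both minima were optimised there, and every other level is a single point on those structures.

B: Start with the geometry's own level.

A: For this step the calculation finds a barrier in electronic energy above the minimum at the reactant end of the path at B3LYP-D3(BJ)/def2-SVP in the gas phase that comes to 61.3 kcal/mol.

B: Next the level that lacks the dispersion term?

A: There the same saddle point has a barrier in electronic energy above the minimum at the reactant end of the path at B3LYP/def2-SVP//B3LYP-D3(BJ)/def2-SVP in the gas phase that comes to 61.1 kcal/mol.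

B: And the third level?

A: The single points at the third level yield a barrier in electronic energy above the minimum at the reactant end of the path at M06-2X/def2-TZVP//B3LYP-D3(BJ)/def2-SVP in the gas phase that comes to 65.5 kcal/mol.

B: What of the reaction energies, in the same order?

A: The fragmentation comes with a -4.7 kcal/mol reaction energy in electronic energy between the minima at the two ends of the path at B3LYP-D3(BJ)/def2-SVP in the gas phase. The second entry is a -6.5 kcal/mol reaction energy in electronic energy between the minima at the two ends of the path at B3LYP/def2-SVP//B3LYP-D3(BJ)/def2-SVP in the gas phase. The third is a -3.4 kcal/mol reaction energy in electronic energy between the minima at the two ends of the path at M06-2X/def2-TZVP//B3LYP-D3(BJ)/def2-SVP in the gas phase.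

B: Now the shifts of the barrier against the geometry's own level.

A: In electronic energy in the gas phase, the change from B3LYP-D3(BJ)/def2-SVP to B3LYP/def2-SVP//B3LYP-D3(BJ)/def2-SVP moves the barrier, counted from the minimum at the reactant end of the path, by 0.2 kcal/mol, which counts as about the same.

B: And for the other level?

A: In electronic energy in the gas phase, the change from B3LYP-D3(BJ)/def2-SVP to M06-2X/def2-TZVP//B3LYP-D3(BJ)/def2-SVP raises the barrier, counted from the minimum at the reactant end of the path, by 4.2 kcal/mol.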